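Notes on this step, structures first. The diene `[CH2:3]=[CH:2][C:7](=[CH2:1])C(C)=O` has an acetyl group on C7, the inner carbon bonded to the methylene end C1. The other methylene end, C3, is reached through C2 and has no substituent. In `CC(=O)OC[CH:8]=[O:9]`, the aldehyde carbon C8 carries an acetoxymethyl group and is double-bonded to O9.

The full step: `CC(=O)[C:7]([CH:2]=[CH2:3])=[CH2:1].CC(=O)OC[CH:8]=[O:9]>>CC(=O)OC[C@@H:8]1[CH2:1][C:7](C(C)=O)=[CH:2][CH2:3][O:9]1`.

As drawn, from left to right, this step is a hetero-Diels-Alder reaction of a diene with a heterodienophile.

Two bonds form, C1-C8 and C3-O9, closing a six-membered ring that contains O9. C7-C2 rises to a double bond, while C1-C7, C2-C3 and C8-O9 each drop to a single bond. The acetyl group stays on C7.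

The forecaster reasoned that the acetyl group would make the diene a poorer donor. It judged the aldehyde an electron-poor partner as well. It concluded that the pairing would be electronically mismatched. The forecaster expected the acetoxy group to sharpen the carbonyl only slightly. It expected a barrier above that of an all-carbon partner. For the energy of reaction, the forecaster reasoned that two pi bonds would be traded for two sigma bonds. It expected the conjugation of the acetyl group with C7-C2 to make up part of what the diene would lose. It also thought the strong carbon-oxygen pi bond would leave the step moderately downhill.

Convention for these notes: energies are given in electronic energy at ωB97M-V/def2-TZVP//B3LYP-D3(BJ)/def2-SVP in the gas phase and a barrier is counted from the separated molecules, unless something else is named.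

The saddle point comes out at an 18.6 kcal/mol barrier at ωB97M-V/def2-TZVP//B3LYP-D3(BJ)/def2-SVP in the gas phase, in electronic energy, above the separated molecules. The blind forecast of 25.0 kcal/mol for the barrier in electronic energy above the separated molecules at ωB97M-V/def2-TZVP//B3LYP-D3(BJ)/def2-SVP in the gas phase was 6.4 kcal/mol too high.

Now the same saddle point in other kinds of energy. Zero-point energy is the vibrational energy that a molecule keeps even in its lowest vibrational state. With that term, the figure is a 20.7 kcal/mol barrier at ωB97M-V/def2-TZVP//B3LYP-D3(BJ)/def2-SVP in the gas phase, in electronic energy with zero-point energy, above the separated molecules. Enthalpy brings a 19.7 kcal/mol barrier at ωB97M-V/def2-TZVP//B3LYP-D3(BJ)/def2-SVP in the gas phase, in enthalpy, above the separated molecules. The next entry is a 35.4 kcal/mol barrier at ωB97M-V/def2-TZVP//B3LYP-D3(BJ)/def2-SVP in the gas phase, in free energy (harmonic, 1 atm), above the separated molecules. Treating the low modes separately yields a 35.5 kcal/mol barrier at ωB97M-V/def2-TZVP//B3LYP-D3(BJ)/def2-SVP in the gas phase, in free energy (low modes after Grimme, 1 atm), above the separated molecules. Changing the standard state brings a 33.5 kcal/mol barrier at ωB97M-V/def2-TZVP//B3LYP-D3(BJ)/def2-SVP in the gas phase, in free energy (harmonic, 1 M), above the separated molecules. Both changes at once yield a 33.6 kcal/mol barrier at ωB97M-V/def2-TZVP//B3LYP-D3(BJ)/def2-SVP in the gas phase, in free energy (low modes after Grimme, 1 M), above the separated molecules.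

Next, the zero of the count. The two partners also form a complex at the reactant end of the path, and the calculation has a 26.0 kcal/mol barrier at ωB97M-V/def2-TZVP//B3LYP-D3(BJ)/def2-SVP in the gas phase, in electronic energy, above the complex of the two partners. The same complex as zero also yields a 30.2 kcal/mol barrier at ωB97M-V/def2-TZVP//B3LYP-D3(BJ)/def2-SVP in the gas phase, in free energy (harmonic, 1 M), above the complex of the two partners.

Then the spacing of the two zeros. Counted from the complex of the two partners the barrier in electronic energy at B3LYP-D3(BJ)/def2-SVP in the gas phase is 9.7 kcal/mol higher than counted from the separated molecules. One caution: in a basis of this size each partner borrows the other's basis functions once the two are close, which lowers the complex and the transition state by a few kcal/mol against the separated molecules (basis-set superposition).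

Now, where the step leads. The path ends with a -25.3 kcal/mol reaction energy at ωB97M-V/def2-TZVP//B3LYP-D3(BJ)/def2-SVP in the gas phase, in electronic energy, between the minima at the two ends of the path. Beside it stands a -24.6 kcal/mol reaction energy at B3LYP-D3(BJ)/def2-SVP in the gas phase, in electronic energy, between the minima at the two ends of the path. The two sides show a -33.9 kcal/mol reaction energy at ωB97M-V/def2-TZVP//B3LYP-D3(BJ)/def2-SVP in the gas phase, in electronic energy, between the separate, relaxed molecules of the two sides. The blind forecast of -23.0 kcal/mol for the reaction energy in electronic energy between the separate, relaxed molecules of the two sides at ωB97M-V/def2-TZVP//B3LYP-D3(BJ)/def2-SVP in the gas phase was 10.9 kcal/mol too high.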